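The bonds to make in `[CH:1]#[CH:4].COCO[BH:3]OCOC>>COCO[B:3](OCOC)[CH:1]=[CH2:4]` are C1-B3 and C4-H3, and the bond to break is B3-H3. As drawn, from left to right, this step is a hydroboration of an alkyne by a free monomeric borane, boron and hydrogen adding to one side over four centres.

Take the two starting molecules in turn. On the left stands `[CH:1]#[CH:4]`, acetylene itself: two carbons, C1 and C4, joined by a triple bond, each carrying one hydrogen and nothing else. The other molecule, `COCO[BH:3]OCOC`, is the borane. Its boron, B3, has three neighbours: the hydrogen H3 and two oxygen atoms. Each of those oxygens carries a methoxymethyl group, a methylene carbon joined to a further oxygen with a methyl group at the end. The two arms on boron are identical as drawn.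

The reacting atoms are plain ones. Neither C1 nor C4 bears any group beyond its own hydrogen, so the two alkyne carbons are alike as drawn, and the labels merely tell them apart. On the borane side, the groups next to the reacting atoms are the two oxygens on B3. H3 is the hydrogen that changes partners: it sits on boron on the left of the arrow and on carbon on the right.

Now read the product, `[CH2:4]=[CH:1][B:3](OCOC)OCOC`. B3 is still bonded to both oxygens, and its third neighbour is now C1 in place of H3, so boron has three neighbours on both sides of the arrow. C1 keeps its own hydrogen and carries the boron group. C4 keeps its own hydrogen and takes H3, which turns it into a methylene end. C1-C4 is a triple bond in the alkyne and a double bond in the product. Each alkyne carbon has gained one new bond, boron on one and hydrogen on the other. Both methoxymethyl groups are drawn alike on the two sides of the arrow, and the product holds every atom of both starting molecules.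

How far have these bonds come at the saddle point of the path?

A bond's progress is the share made of its change in Wiberg bond order from end to end of the path; the energies, electronic, in the gas phase, at B3LYP-D3(BJ)/def2-SVP, count from the complex of the two partners. The barrier comes to 33.1 kcal/mol, the reaction energy to -45.9 kcal/mol. At the saddle point C1-B3 measures 1.77 Å (bond order 0.55), C4-H3 measures 1.74 Å (bond order 0.16) and B3-H3 measures 1.26 Å (bond order 0.70). The 92 steps of its class, computed alike, have a median of 28% for how far the three forming and breaking bonds have come at the saddle point, and eight of ten lie between 21% and 34%; here it is 32% on the mean: this step lies inside that span. Of these steps the half with a reaction energy of -48.9 kcal/mol or under has its saddle points at a median of 26%, the other half at 29%: 3 points apart, the more downhill half the less far along, but step by step the tie is weak (a correlation of +0.27 between reaction energy and progress; under +0.50): in this class the two halves do not part clearly; this step is of the less downhill half. Three classes, computed alike and ordered by their median reaction energies, each with that median and, behind it, the median of how far the bonds have come at its saddle points: this step's class, 92 steps: -48.9 kcal/mol, 28%; a four-electron ring opening of a 2H-oxete, 237 steps: -27.4 kcal/mol, 49%; a Chugaev elimination, 110 steps: +5.0 kcal/mol, 46%. A next step of this step's class has 7 points to allow for around the class's median: eight of ten or more of its steps keep within that.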